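The forecaster could see the structures, the bonds that change, the level and the medium, but it could see no number of the calculation. The drawn step is `c12c(cc(s1)C#C[C@@H]1C[C@@H](NS(=O)(=O)CC)C[N:1]1CCC[CH2:7][Br:8])ncnc2Nc1cc(c(OCc2cc(ccc2)F)cc1)Cl>>c1c2ncnc(Nc3cc(c(cc3)OCc3cccc(F)c3)Cl)c2sc1C#C[C@H]1[N+:1]2(CCC[CH2:7]2)C[C@H](NS(=O)(CC)=O)C1.[Br-:8]`. What happens here is a displacement of bromide by an amine of the same chain, which closes a ring. In the reactant N1 is a ring nitrogen, and it bears a chain of four carbons with Br8 on the terminal C7. N1-C7 forms and C7-Br8 breaks. The product holds a second five-membered ring, and its nitrogen carries a positive charge beside a separate bromide. Three things have to be known: the height of the barrier, and the lengths of N1-C7 and C7-Br8 in the transition structure.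

The forecaster reasoned that in the gas phase a neutral molecule parting into cation and anion would get no outside help with the charge separation. It expected this to raise the barrier. The forecaster judged that a five-membered closure, an unhindered primary C7, a good bromide leaving group and a large polarisable framework would lower the barrier. Against these, the forecaster thought that N1 would be a hindered and slightly weakened nucleophile. It also assumed that the tether would hold the nitrogen-carbon-bromine angle somewhat short of linear. The sulfonamide hydrogen might reach toward the emerging bromide, but the forecaster expected only slight relief from that contact. It expected C7-Br8 to be stretched well beyond its normal value, to carry considerable ionic character. N1-C7 should be fairly short, but clearly longer than a finished ammonium bond. The forecaster concluded with one figure for the barrier and one length for each changing bond.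

What stands behind the numbers that answer this? The origin of both energies and geometries is a neural network potential, OrbMol v2. The scale is gas-phase electronic energy, from the minimum at the start of the path. How high is the climb? The calculation arrives at a barrier that comes to 22.4 kcal/mol. The blind guess of 24.0 kcal/mol for the barrier lies 1.6 kcal/mol over the calculated value. And the balance of the step? It comes to a reaction energy of 6.7 kcal/mol from start to end of the path, where the products stay together as an ion pair. The path started from one initial conformer.

GFN2-xTB gave the Wiberg bond orders. How far have the two bonds changed at the saddle point? The computed structure pairs a bond order of 0.33 for N1-C7 in the transition state with a bond order of 0.54 for C7-Br8.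

How long is the new bond? The computation shows an N1-C7 distance of 1.54 Å at the product end of the path and N1-C7 measuring 2.04 Å at the saddle. The guess of 2.05 Å for N1-C7 is 0.01 Å longer than the calculated value. And the bond that breaks? The optimised structures give C7-Br8 at 1.96 Å at the reactant end and C7-Br8 measuring 2.51 Å at the transition state. The guess of 2.60 Å for C7-Br8 is 0.09 Å longer than the calculated value. The potential approximates ωB97M-V in def2-TZVPD. The reaction energy is uphill only because nothing solvates the ions in the gas phase: in a polar solvent such a ring closure runs downhill, to the ammonium salt.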